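`COC(=O)[c:6]1[n:1][cH:7][cH:4][n:8][n:11]1.C1[CH:5]=[CH:10]1`

What sits at the reacting atoms? The ester group sits on C6, while C4, C5 and C10 each carry one hydrogen, as you can read in `COC(=O)[c:6]1[n:1][cH:7][cH:4][n:8][n:11]1.C1[CH:5]=[CH:10]1>>COC(=O)[C@@:6]12[N:1]=[CH:7][C@@H:4]([N:8]=[N:11]1)[C@H:10]1C[C@@H:5]21`. The step drawn here, read from left to right, is a Diels-Alder reaction of an azine with an alkene.

What are the molecules? On the left you have a six-membered ring of three nitrogens and three carbons, running C6, N1, C7, C4, N8, N11, and its ester group is a methyl ester. Beside it stands a three-membered carbon ring, with C5 and C10 joined by the double bond and a methylene as the third member. On the right you have one bicyclic molecule, with C6 and C4 as bridgeheads and three two-atom bridges between them: N1 with C7, N11 with N8, and C5 with C10. The three-membered ring shares C5 and C10 with that bicycle. Which bonds are new? C6-C5 forms, and C4-C10 forms. Which bonds are gone? None is lost outright as drawn, but C5-C10 drops to a single bond. In the six-membered ring, C6-N11, N8-C4, C6-N1 and C7-C4 each drop to a single bond, N11-N8 rises to a double bond, and N1-C7 rises to a double bond.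

All energies are electronic energies in the gas phase; both levels are run on one set of geometries, from B3LYP-D3(BJ)/def2-SVP; by reaction energy is meant the difference between the separate, relaxed molecules of the two sides. This step's reaction energy reads -31.1 kcal/mol at B3LYP/def2-SVP and -39.5 kcal/mol at B3LYP-D3(BJ)/def2-SVP; that is a shift of -8.4 kcal/mol. Over 586 counted steps of this class, the shift has its median at -10.4 kcal/mol; -12.3 kcal/mol to -8.6 kcal/mol holds eight of ten; among those counted, this step lies over that span. With a further step of this class in hand, take 10.4 kcal/mol off the value at B3LYP/def2-SVP, and the result estimates its reaction energy at B3LYP-D3(BJ)/def2-SVP, usually to within 1.9 kcal/mol (how far the span above reaches from its median); it is the shift's spread that the margin measures: how near either level comes to the true value is another matter. For this step the rule yields -31.1 kcal/mol less 10.4 kcal/mol, that is -41.5 kcal/mol, against -39.5 kcal/mol at B3LYP-D3(BJ)/def2-SVP, a gap of 2.0 kcal/mol, outside the margin.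

How often such an estimate holds was counted on some computed cases of the class; for further cases it may hold less often.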